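What sits at the reacting atoms, as drawn in `CC(=O)[C:5]#[N+:8][O-:4].C[Si](C)(C)[C:1]#[CH:9]>>CC(=O)[c:5]1[n:8][o:4][c:1]([Si](C)(C)C)[cH:9]1`: an acetyl group on C5, a trimethylsilyl group on C1, a single hydrogen on C9, and on N8 and O4 no substituent at all. As drawn, from left to right, this step is a 1,3-dipolar cycloaddition of a nitrile oxide to an alkyne.

Taking the nitrile oxide apart: it has a three-atom chain of C5, N8 and O4. C5 is triply bonded to N8, N8 carries the formal positive charge, and O4 is singly bonded to N8 and carries the formal negative charge. The acetyl group is attached to C5 through its carbonyl carbon, which puts a ketone carbonyl right next to the reacting chain. That carbonyl and its methyl group appear unchanged on the right of the arrow.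

The other molecule is a terminal alkyne, with C1 triply bonded to C9. Silicon, with its three methyl groups, is attached directly to C1, and C9 bears the hydrogen.

Two bonds form. C5-C9 joins the carbon end of the nitrile oxide to the hydrogen-bearing alkyne carbon, and O4-C1 joins the oxygen end to the silicon-bearing alkyne carbon. Nothing is drawn as breaking: C5-N8, C9-C1 and N8-O4 all link the same atoms on the right of the arrow. At the saddle point the reacting atoms form a ring of five atoms.

New in the product is a five-membered ring with nitrogen and oxygen as neighbours, and the formal charges on N8 and O4 are gone.

Barriers from the complex of the two partners, in electronic energy, in the gas phase, on geometries optimised at B3LYP-D3(BJ)/def2-SVP. From the separated molecules this step's barrier at B3LYP-D3(BJ)/def2-SVP reads 1.5 kcal/mol; they first bind to a complex 8.0 kcal/mol below them, and from that complex the barriers here are counted. The depth of the complex is no sharp number here: in a double-zeta basis close partners borrow each other's basis functions, and that lowers both the complex and the transition state by a few kcal/mol against the separated molecules. From B3LYP-D3(BJ)/def2-SVP to B3LYP-D3(BJ)/def2-TZVP this step's barrier goes from 9.5 kcal/mol to 9.8 kcal/mol: by +0.3 kcal/mol. The 122 steps of its class computed alike show +0.3 kcal/mol in the median for that change, eight of ten between -0.3 kcal/mol and +0.8 kcal/mol: this step lies inside that span. A small median move, +0.3 kcal/mol: what counts on a next step of this class computed alike is the allowance, 0.6 kcal/mol around the barrier at B3LYP-D3(BJ)/def2-SVP with the median added: it held in eight of ten or more of these steps. For this step too the sum came within the allowance: 9.8 kcal/mol, 0.0 kcal/mol from its barrier at B3LYP-D3(BJ)/def2-TZVP; without the median added the miss is 0.3 kcal/mol; this step is one of the 122 steps counted.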